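Two furans meet one aldehyde, `[O:7]=[CH:8]C1CC1`. The methoxy member starts from `CO[c:1]1[cH:9][cH:5][cH:4]o1` and the methylthio member from `CS[c:1]1[cH:9][cH:5][cH:4]o1`. The group that varies stands on C1, and C1 is itself a reacting atom: it is the ring carbon that takes the new bond to the carbonyl oxygen O7. The ring oxygen joins C1 to C4, the second ring carbon that reacts, and C4 takes the new bond to the carbonyl carbon C8, which carries the cyclopropyl ring. Only C1 differs between the two members: it holds oxygen in one and sulfur in the other. At the transition state the reacting atoms form a ring of six atoms, and the approach is exo in both members.

What should the group on C1 do to the barrier? The forecaster reasoned that the ring would give electrons to the carbonyl and that the bond from C4 to C8 would matter most. It reasoned that a donor on C1 would push density through the ring onto C4. The oxygen lone pair of methoxy should overlap well with the ring. The sulfur lone pair of methylthio should overlap less efficiently and should donate less. The forecaster thought that two oxygens at C1 would stabilise each other as C1-O7 formed, and that sulfur would offer less of this. The forecaster concluded that the methoxy member would have the lower barrier, and it guessed a figure for the gap.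

Barriers are counted from the separated molecules; unless something else is named they are given in electronic energy, in the gas phase, at ωB97M-V/def2-TZVP//B3LYP-D3(BJ)/def2-SVP. The blind forecast that the methoxy member would have the lower barrier holds: the barrier in electronic energy above the separated molecules at ωB97M-V/def2-TZVP//B3LYP-D3(BJ)/def2-SVP in the gas phase for the methylthio member, 24.3 kcal/mol, is higher than that for the methoxy member, 18.6 kcal/mol. As for the size of the gap, the blind forecast of 2.0 kcal/mol for the gap by which the methoxy member would lie below the other, both barriers taken in electronic energy above the separated molecules at ωB97M-V/def2-TZVP//B3LYP-D3(BJ)/def2-SVP in the gas phase, came out 3.7 kcal/mol too small. Side by side in the calculation, the barrier in electronic energy above the separated molecules at ωB97M-V/def2-TZVP//B3LYP-D3(BJ)/def2-SVP in the gas phase of the methylthio member lies 5.7 kcal/mol above that of the methoxy member.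

How long is the new bond at the atom that carries the group? In the optimised structures, C1-O7 at the transition state of the methylthio member, 2.08 Å, is shorter than that bond at the transition state of the methoxy member, 2.12 Å.

And the new bond at the other end of the ring? Here, C4-C8 at the transition state of the methoxy member, 1.83 Å, is longer than that bond at the transition state of the methylthio member, 1.78 Å.

How far has each member come in bond order? By bond order is meant the Wiberg bond order in the IAO basis, at B3LYP-D3(BJ)/def2-SVP. By that measure, the two forming bonds have made 48% of their change in bond order on average at the transition state of the methoxy member, and the two forming bonds have made 53% of their change in bond order on average at the transition state of the methylthio member.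

Which of the two new bonds is further along in each member? At the transition state of the methoxy member, C1-O7 is less advanced than C4-C8; at the transition state of the methylthio member, C4-C8 is further along than C1-O7.

How evenly do the two new bonds change? The synchronicity at the transition state of the methoxy member, 0.63, and that at the transition state of the methylthio member, 0.68, are about the same.

Where on the path does each saddle point stand? In the calculation, the transition state is central in both members.

Where does the step end? The reaction energy in electronic energy between the separate, relaxed molecules of the two sides at ωB97M-V/def2-TZVP//B3LYP-D3(BJ)/def2-SVP in the gas phase for the methoxy member, -3.5 kcal/mol, is lower than that for the methylthio member, 3.1 kcal/mol.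

And what do the barriers look like at the level of the geometries? The barrier in electronic energy above the separated molecules at B3LYP-D3(BJ)/def2-SVP in the gas phase for the methylthio member, 22.5 kcal/mol, is higher than that for the methoxy member, 17.1 kcal/mol.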